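In `[N-:1]=[N+:8]=[O:3].C=CCOC(=O)[CH:6]=[CH2:9]>>C=CCOC(=O)[C@@H:6]1[O:3][N:8]=[N:1][CH2:9]1` the bonds to be made are O3-C6 and N1-C9, each joining an end of one molecule to an end of the other. One molecule is nitrous oxide, a chain of three atoms with N8 in the middle, drawn with a formal positive charge on N8 and a formal negative charge on N1. The other is allyl acrylate, whose reacting double bond is C6-C9: C6 bears one hydrogen and the ester carbonyl carbon, and C9 is a terminal methylene carbon. The single-bonded oxygen of the ester carries an allyl group with its own carbon-carbon double bond. At the transition state the carbonyl group on C6 is s-cis, its oxygen on the same side of its bond to C6 as the double bond C6-C9. In the same step O3-N8 drops to a single bond and C6-C9 drops to a single bond. The product has a new ring of five atoms, with O3 joined to N8 and C6, a double bond between N8 and N1, and no formal charges; C6 now bears O3 and the ester group, and C9 bears N1. 32 reactions that we have computed ourselves make up a card (the numbers of one class's reactions, counted together) of this reaction's class: each is, as drawn, a 1,3-dipolar cycloaddition of nitrous oxide to an alkene; all of them pair nitrous oxide with N-allylmaleimide, or a monosubstituted or 1,1-disubstituted alkene; where a reaction has more than one path, the card counts the one that bonds the substituted carbon of the alkene to the oxygen end of the dipole. Measured from the separated molecules, every barrier here is an electronic energy at ωB97M-V/def2-TZVP//B3LYP-D3(BJ)/def2-SVP in the gas phase. With 27.8 kcal/mol as their median, eight of ten of the card's barriers fall between 27.0 kcal/mol and 28.4 kcal/mol. Estimating each member by the median of all the others gives a mean absolute error of 0.6 kcal/mol, and 97% of the members come out within two kcal/mol. Estimated from the other members alone, this reaction's barrier is 27.8 kcal/mol. This reaction's own calculation finds a barrier of 28.0 kcal/mol. Among the card's barriers this one lies inside the span that holds eight of ten. The estimate missed by 0.2 kcal/mol, too low; that is smaller than the card's mean error of 0.6 kcal/mol. At the saddle point, the card has O3-C6 between 2.11 Å and 2.23 Å in eight of ten reactions and estimates 2.13 Å; calculated: 2.11 Å; the card has N1-C9 between 1.91 Å and 2.01 Å in eight of ten reactions and estimates 1.97 Å; calculated: 1.92 Å.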